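The question is how high the barrier of the step `C[S:8][O:4][C@@H:1](C(=O)C(F)(F)F)[C:7]#[CH:6]>>C[S@@:8]([CH:6]=[C:7]=[CH:1]C(=O)C(F)(F)F)=[O:4]` stands, and which number that word names.

C1 carries O4, the trifluoroacetyl group and the alkyne carbon C7. O4 is bonded to S8, which bears a methyl group, and C6 is the terminal alkyne carbon. In the product S8 is bonded to C6 and O4, and C6, C7 and C1 make up an allene that keeps the trifluoroacetyl group on C1. The new bond C6-S8 forms and C1-O4 breaks, C6-C7 drops from a triple to a double bond, C7-C1 rises to a double bond, and O4-S8 rises to a double bond. As drawn, from left to right, this step is a [2,3]-sigmatropic rearrangement of a propargylic sulfenate to an allenyl sulfoxide. At the transition state the reacting atoms form a ring of five atoms.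

The forecaster reasoned that the sulfur-oxygen bond of the reactant was weak and that the sulfoxide would be far more stable. The trifluoroacetyl group should lower the barrier somewhat, because it should stabilise the negative character expected on C1 at the transition state. The forecaster reasoned that the s-trans arrangement of the carbonyl group relative to the forming C7-C1 double bond would push the barrier slightly upward. Sulfoxide formation and conjugation of the carbonyl group with the allene should make the reaction strongly downhill.

Unless something else is named, barriers are counted from the reactant at its lowest located minimum and given in electronic energy, in the gas phase, at ωB97M-V/def2-TZVP//B3LYP-D3(BJ)/def2-SVP. The calculation gives the step a barrier of 20.3 kcal/mol in electronic energy above the reactant at its lowest located minimum at ωB97M-V/def2-TZVP//B3LYP-D3(BJ)/def2-SVP in the gas phase. The blind forecast of 23.0 kcal/mol for the barrier in electronic energy above the reactant at its lowest located minimum at ωB97M-V/def2-TZVP//B3LYP-D3(BJ)/def2-SVP in the gas phase proved 2.7 kcal/mol too high.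

The starting point of the count is the next matter. The path itself begins at a minimum of its own, and there the step has a barrier of 18.2 kcal/mol in electronic energy above the minimum at the reactant end of the path at ωB97M-V/def2-TZVP//B3LYP-D3(BJ)/def2-SVP in the gas phase.

The level of theory comes after that. On the geometries optimised at B3LYP-D3(BJ)/def2-SVP, the saddle point's and those of the minima on both sides, the barrier in electronic energy above the reactant at its lowest located minimum in the gas phase comes to 16.1 kcal/mol at B3LYP-D3(BJ)/def2-SVP, 16.4 kcal/mol at B3LYP/6-31G(d), 20.9 kcal/mol at M06-2X/def2-TZVP, 13.8 kcal/mol at PBE0-D3(BJ)/def2-TZVP and 20.3 kcal/mol at ωB97M-V/def2-TZVP. Taken one by one, set against B3LYP-D3(BJ)/def2-SVP, B3LYP/6-31G(d)//B3LYP-D3(BJ)/def2-SVP moves the barrier, counted from the reactant at its lowest located minimum, by 0.3 kcal/mol: the two values count as about the same; both barriers are in electronic energy in the gas phase. Next, set against B3LYP-D3(BJ)/def2-SVP, M06-2X/def2-TZVP//B3LYP-D3(BJ)/def2-SVP raises the barrier, counted from the reactant at its lowest located minimum, by 4.8 kcal/mol; both barriers are in electronic energy in the gas phase. Beyond that, set against B3LYP-D3(BJ)/def2-SVP, PBE0-D3(BJ)/def2-TZVP//B3LYP-D3(BJ)/def2-SVP lowers the barrier, counted from the reactant at its lowest located minimum, by 2.3 kcal/mol; both barriers are in electronic energy in the gas phase.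

Turning to continuum media, at B3LYP-D3(BJ)/def2-SVP, in electronic energy, a conductor-like polarizable continuum model of acetonitrile in place of the gas phase moves the barrier, counted from the reactant at its lowest located minimum, by 0.7 kcal/mol: the two values count as about the same. Alongside it, at B3LYP-D3(BJ)/def2-SVP, in electronic energy, the SMD (solvation model based on density) continuum model of acetonitrile in place of the gas phase moves the barrier, counted from the reactant at its lowest located minimum, by 0.7 kcal/mol: the two values count as about the same. Then, at B3LYP-D3(BJ)/def2-SVP, in electronic energy, a conductor-like polarizable continuum model of toluene in place of the gas phase moves the barrier, counted from the reactant at its lowest located minimum, by 0.3 kcal/mol: the two values count as about the same. Finally, at B3LYP-D3(BJ)/def2-SVP, in electronic energy, the SMD (solvation model based on density) continuum model of toluene in place of the gas phase moves the barrier, counted from the reactant at its lowest located minimum, by 0.5 kcal/mol: the two values count as about the same.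

What remains is where the step leads. The step has a -11.2 kcal/mol reaction energy in electronic energy between the reactant and the product, each at its lowest located minimum at ωB97M-V/def2-TZVP//B3LYP-D3(BJ)/def2-SVP in the gas phase. The blind forecast of -21.0 kcal/mol for the reaction energy in electronic energy between the reactant and the product, each at its lowest located minimum at ωB97M-V/def2-TZVP//B3LYP-D3(BJ)/def2-SVP in the gas phase proved 9.8 kcal/mol too low. The path shows a -12.6 kcal/mol reaction energy in electronic energy between the minima at the two ends of the path at ωB97M-V/def2-TZVP//B3LYP-D3(BJ)/def2-SVP in the gas phase. The path also shows a -3.9 kcal/mol reaction energy in electronic energy between the minima at the two ends of the path at B3LYP-D3(BJ)/def2-SVP in the gas phase.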